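Student: How can I say anything about the barrier of this hydrogen shift when I have only the drawings?

What can be said about this barrier before anything is computed for this molecule? Begin with the structures. The reactant is `COC[CH2:8][NH:5][CH:4]=O`, a chain in which the nitrogen N5 stands between the carbon C8 and the formyl carbon C4. The product is `COC[CH-:8][NH2+:5][CH:4]=O`. Compare the two drawings atom by atom. The hydrogen H8 sits on C8 in the reactant and on N5 in the product. C8-H8 breaks and N5-H8 forms. C8 and N5 are direct neighbours, so the hydrogen moves from one atom to the next, and the reacting atoms C8, H8 and N5 form a ring of three atoms at the transition state. The drawn product carries a negative formal charge on C8 and a positive one on N5, where the reactant has no formal charges.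

With the bond changes named, you can look for relatives. What makes them relatives, and how many were counted?

The class is defined by the bonds that form, break and change their bond order (N5-H8 forms, C8-H8 breaks, and N5-C4 changes its bond order), by one reactant molecule and by the data set of Grambow, Pattanaik and Green, computed anew at B3LYP-D3(BJ)/def2-SVP; nothing else is shared by rule. The numbers of the class are counted over 52 of the reactions of this class from the data set of Grambow, Pattanaik and Green that we have computed anew, drawn by lot, each with a path of our own that joins its two ends.

Start with geometry. How long are the two bonds to the moving hydrogen at the saddle points of the relatives? The collection shows a median N5-H8 length of 1.18 Å at the transition states of the class, between a 10th-percentile N5-H8 length of 1.15 Å and a 90th-percentile N5-H8 length of 1.27 Å. For the other bond it shows a median C8-H8 length of 1.39 Å. What do these lengths say for our molecule, and how do they compare with its own saddle point? For the bond to nitrogen, the class card's estimate of 1.18 Å for N5-H8 at the transition state, made without this reaction, came out 0.11 Å too long. For the bond to carbon, the class card's estimate of 1.39 Å for C8-H8 at the transition state, made without this reaction, came out 0.24 Å too short. The optimised saddle point itself has N5-H8 at 1.07 Å and C8-H8 at 1.63 Å at the transition state. As for its place on the path, this is a late transition state.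

Now the energies, and a convention must come in front of them: what follows is electronic energy at ωB97M-V/def2-TZVP on geometries from B3LYP-D3(BJ)/def2-SVP in the gas phase wherever nothing else is named, with each barrier counted from the minimum at the reactant end of the path. How high do the relatives lie? Their distribution has a median barrier of the class of 69.9 kcal/mol in electronic energy above the minimum at the reactant end of the path, and near its bottom stands a 10th-percentile barrier of the class of 63.2 kcal/mol. The median is the anchor; it is a median and it is not a calculation of our molecule. How well does the estimate built on such a card do for this case? Here the class card's estimate of 69.8 kcal/mol for the barrier in electronic energy above the minimum at the reactant end of the path at ωB97M-V/def2-TZVP//B3LYP-D3(BJ)/def2-SVP in the gas phase, made without this reaction, came out 27.1 kcal/mol too low. How good is this way of estimating over the counted reactions themselves? The test gives a mean absolute error of 6.9 kcal/mol for the card's own estimate of the barrier in electronic energy (the median of the other members), each member left out in turn. What, finally, does this molecule's own path look like? From one minimum to the other, the calculation finds a reaction energy of 78.2 kcal/mol in electronic energy between the minima at the two ends of the path at ωB97M-V/def2-TZVP//B3LYP-D3(BJ)/def2-SVP in the gas phase. The saddle point between them brings a barrier of 96.9 kcal/mol in electronic energy above the minimum at the reactant end of the path at ωB97M-V/def2-TZVP//B3LYP-D3(BJ)/def2-SVP in the gas phase.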